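`C/[N+:3]([CH2-:2])=[CH:9]/C#N.C[Si](C)(C)[C:5]#[CH:7]`

Start with the structures as drawn. The ylide `C/[N+:3]([CH2-:2])=[CH:9]/C#N` has a plain methylene end, C2, a methyl group on N3, and a cyano group on its other end, C9. Its partner is a terminal alkyne: C7 carries only hydrogen, and C5 carries the one group that is changed, trimethylsilyl in `C[Si](C)(C)[C:5]#[CH:7]` and methyl in `C[C:5]#[CH:7]`. The new bonds are C2-C5 and C9-C7, and the product is a five-membered ring, `CN1CC([Si](C)(C)C)=C[C@H]1C#N` or `CC1=C[C@H](C#N)N(C)C1`. The varied group sits directly on an atom that takes up a new bond.

The forecaster reasoned that the ylide supplies the electrons and that the alkyne's empty orbital would govern the barrier. It reasoned that a methyl group would push that orbital up. Silicon was thought to pull it down and, probably mistakenly (a silyl group tends to make the far carbon, C7, the more electrophilic one), to make C5 the site that the methylene end C2 would attack. The forecaster judged that the size of the silyl group would count against this only weakly. It expected the trimethylsilyl member to have the lower barrier, by a small margin.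

A word on the energies: unless something else is named, an energy here is an electronic energy at ωB97M-V/def2-TZVP on geometries from B3LYP-D3(BJ)/def2-SVP in the gas phase, and a barrier is counted from the separated molecules. On the order of the two members, the blind forecast that the trimethylsilyl member would have the lower barrier holds: the barrier in electronic energy above the separated molecules at ωB97M-V/def2-TZVP//B3LYP-D3(BJ)/def2-SVP in the gas phase for the methyl member, 5.7 kcal/mol, is higher than that for the trimethylsilyl member, 1.5 kcal/mol. For the difference itself, the barrier in electronic energy above the separated molecules at ωB97M-V/def2-TZVP//B3LYP-D3(BJ)/def2-SVP in the gas phase of the trimethylsilyl member lies 4.2 kcal/mol below that of the methyl member. The blind forecast of 1.5 kcal/mol for the gap by which the trimethylsilyl member would lie below the other, both barriers taken in electronic energy above the separated molecules at ωB97M-V/def2-TZVP//B3LYP-D3(BJ)/def2-SVP in the gas phase, came out 2.7 kcal/mol too small.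

Now the two transition states, and for these by bond order is meant the Wiberg bond order in the IAO basis, by charge the IAO charge, at B3LYP-D3(BJ)/def2-SVP. In the optimised structures the transition state is early in both members. For the two new bonds, C2-C5 and C9-C7 are about equally far along at the transition state of the methyl member. Set side by side, the two members are about the same in the share of its change in bond order that C9-C7 has made, the share of its change in bond order that C2-C5 has made, the charge on C9 and the charge on C2, all at the transition state.

The differences lie on the alkyne carbons. At the carbon that bears the varied group, the charge on C5 at the transition state of the methyl member, -0.05 e, is more positive than that at the transition state of the trimethylsilyl member, -0.37 e. At its neighbour, the charge on C7 at the transition state of the trimethylsilyl member, -0.20 e, is more positive than that at the transition state of the methyl member, -0.25 e.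

As for where the step ends, the reaction energy in electronic energy between the separate, relaxed molecules of the two sides at ωB97M-V/def2-TZVP//B3LYP-D3(BJ)/def2-SVP in the gas phase for the trimethylsilyl member, -69.5 kcal/mol, is higher than that for the methyl member, -75.9 kcal/mol. With the method that gave the geometries, the barrier in electronic energy above the separated molecules at B3LYP-D3(BJ)/def2-SVP in the gas phase for the methyl member, 3.4 kcal/mol, is higher than that for the trimethylsilyl member, -1.1 kcal/mol.

Which charge at the transition state goes with the barrier in this pair?

In this pair the lower barrier in electronic energy above the separated molecules at ωB97M-V/def2-TZVP//B3LYP-D3(BJ)/def2-SVP in the gas phase goes with the less negative charge on C7 at the transition state.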